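Start with the drawing: `c1coc(/[CH:6]=[CH:1]/[CH:2]=[CH2:7])c1.FC(F)[CH:3]=[O:4]>>FC(F)[C@H:3]1[CH2:7][CH:2]=[CH:1][C@H:6](c2ccco2)[O:4]1`. The aldehyde `[O:4]=[CH:3]C(F)F` carries a difluoromethyl group on its carbonyl carbon C3. The diene `[CH2:7]=[CH:2]/[CH:1]=[CH:6]/c1ccco1` has a methylene end at C7, and at its other end C6 bears a 2-furyl ring. In the second reaction the aldehyde stays as it is and the diene changes to `[CH2:7]=[CH:2]/[CH:1]=[CH:6]/C1CC1`, with a cyclopropyl group on C6. Two bonds form, C7-C3 and C6-O4, and a six-membered ring with one oxygen closes. C2-C1 rises to a double bond, while C7-C2, C1-C6 and C3-O4 each drop to a single bond. The group that varies therefore sits right on an atom that gains a new bond.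

From these structures the forecaster reasoned that C7-C3 would form first and that positive charge would gather on C6. The forecaster thought the group on C6 would decide how well that charge was tolerated. It reasoned that the 2-furyl ring would donate its oxygen lone pair straight into that centre and would extend the conjugation of the diene. The cyclopropyl group was thought to help through its bent bonds and to add nothing to the diene's conjugation. The forecaster expected the 2-furyl member to have the lower barrier, and it guessed a figure for the gap.

Unless something else is named, barriers are counted from the separated molecules and given in electronic energy, in the gas phase, at ωB97M-V/def2-TZVP//B3LYP-D3(BJ)/def2-SVP. The blind forecast that the 2-furyl member would have the lower barrier does not hold: the barrier in electronic energy above the separated molecules at ωB97M-V/def2-TZVP//B3LYP-D3(BJ)/def2-SVP in the gas phase for the 2-furyl member, 17.1 kcal/mol, is higher than that for the cyclopropyl member, 15.2 kcal/mol. On the size of the gap, the blind forecast of 2.0 kcal/mol for the gap by which the 2-furyl member would lie below the other, both barriers taken in electronic energy above the separated molecules at ωB97M-V/def2-TZVP//B3LYP-D3(BJ)/def2-SVP in the gas phase, came out 3.9 kcal/mol too large. In the calculation, the barrier in electronic energy above the separated molecules at ωB97M-V/def2-TZVP//B3LYP-D3(BJ)/def2-SVP in the gas phase of the cyclopropyl member lies 1.9 kcal/mol below that of the 2-furyl member.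

Now to the transition states. By bond order is meant the Wiberg bond order in the IAO basis, by charge the IAO charge, at B3LYP-D3(BJ)/def2-SVP. The bond to ask about is C6-O4, on the atom that carries the group, and then C7-C3. How far has each come, and what sits on the reacting atoms? The two members are about the same in the share of its change in bond order that C7-C3 has made, the share of its change in bond order that C6-O4 has made, the charge on C7, the charge on C3 and the charge on O4, all at the transition state. Inside each member the two new bonds can be set side by side: C7-C3 is further along than C6-O4 at the transition state of the 2-furyl member, and C7-C3 is further along than C6-O4 at the transition state of the cyclopropyl member. Along the path, the transition state is early in both members.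

C6 itself, the atom that carries the varied group, has its own comparison: the charge on C6 at the transition state of the 2-furyl member, -0.03 e, is more negative than that at the transition state of the cyclopropyl member, 0.02 e.

Next comes the end of the step, the finished ring. The reaction energy in electronic energy between the separate, relaxed molecules of the two sides at ωB97M-V/def2-TZVP//B3LYP-D3(BJ)/def2-SVP in the gas phase for the cyclopropyl member, -33.6 kcal/mol, is lower than that for the 2-furyl member, -30.6 kcal/mol.

One comparison of barriers remains: the barrier in electronic energy above the separated molecules at B3LYP-D3(BJ)/def2-SVP in the gas phase for the 2-furyl member, 10.9 kcal/mol, is higher than that for the cyclopropyl member, 8.6 kcal/mol.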